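Two bonds have to be made in `FC(F)[C:8]#[N+:7][S-:3].C[C:9](C)=[CH:5]CC#N>>C[C:9]1(C)[C:8](C(F)F)=[N:7][S:3][C@H:5]1CC#N`: C8-C9 and S3-C5. C8-N7 is drawn triple on the left and double on the right, and C9-C5 drops to a single bond. The step drawn here, read from left to right, is a 1,3-dipolar cycloaddition of a nitrile sulfide to an alkene.

For a synthetic chemist the drawing is the place to start. In the nitrile sulfide `FC(F)[C:8]#[N+:7][S-:3]`, C8 carries the difluoromethyl group and is triply bonded to N7, and N7 is joined to S3. The drawing puts a formal positive charge on N7 and a formal negative charge on S3. S3, N7 and C8 make a chain of three atoms, and the alkene `C[C:9](C)=[CH:5]CC#N` brings the other two, C9 and C5.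

The two ends of that alkene differ. C9 carries two methyl groups, while C5 carries one hydrogen and a chain made of a methylene group and the cyano group. The new connections join C9 to C8 and C5 to S3.

The product `C[C:9]1(C)[C:8](C(F)F)=[N:7][S:3][C@H:5]1CC#N` holds a five-membered ring with sulfur and nitrogen side by side. In it, the two methyl groups remain on C9, the difluoromethyl group remains on C8, and the cyano-bearing chain remains on C5.

The drawing leaves open how high the climb is, where its top lies and what the whole change is worth. Numbers have to come from the calculation. What follows is electronic energy at B3LYP-D3(BJ)/def2-SVP in the gas phase wherever nothing else is named, with each barrier counted from the complex of the two partners. Bond orders are Wiberg bond orders in the IAO basis.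

Take C8-C9 and S3-C5 on the way up: at 24% of the stretch of the path in which the bonds change the electronic energy at B3LYP-D3(BJ)/def2-SVP in the gas phase is 10.7 kcal/mol above the complex of the two partners, with C8-C9 at 2.35 Å (bond order 0.21), S3-C5 at 2.84 Å (0.18).

Where does the transition state lie? The transition state comes at 29% of the stretch of the path in which the bonds change.

How far have C8-C9 and S3-C5 come there? The two forming bonds have made 26% of their change in bond order at the transition state, on average: by that measure (under 40% early, over 60% late) it is early; where it lies on the way, in per cent of the stretch, is another measure.

How high is the top of the climb? It comes out as an 11.0 kcal/mol barrier in electronic energy above the complex of the two partners at B3LYP-D3(BJ)/def2-SVP in the gas phase. Beside it stands a 13.7 kcal/mol barrier in electronic energy above the complex of the two partners at ωB97M-V/def2-TZVP//B3LYP-D3(BJ)/def2-SVP in the gas phase.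

The path has a single stage.

Now look again at C8-C9 and S3-C5: at 100% of the stretch of the path in which the bonds change the electronic energy at B3LYP-D3(BJ)/def2-SVP in the gas phase is 29.5 kcal/mol below the complex of the two partners, with C8-C9 at 1.55 Å (bond order 0.95), S3-C5 at 2.15 Å (0.87).

At 100% of that stretch the path is not yet at its end: the energy there lies 13.1 kcal/mol above the minimum at the product end of the path. The calculation gives a reaction energy of -42.6 kcal/mol in electronic energy between the minima at the two ends of the path at B3LYP-D3(BJ)/def2-SVP in the gas phase. For steps of this kind the more reliable ωB97M-V/def2-TZVP puts the reaction energy about 10 kcal/mol lower than B3LYP-D3(BJ)/def2-SVP does, which would make it about -53 kcal/mol for this step.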